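For the reaction `CC(=O)[N-:7][N+:1](C)=[CH2:9].CC(=O)O[CH:3]=[CH2:4]>>CC(=O)O[C@@H:3]1[CH2:9][N:1](C)[N:7](C(C)=O)[CH2:4]1`, how high is the barrier of this step, and how far does that barrier differ from one calculation to the next?

Two bonds have to be made, C9-C3 and N7-C4, and two double bonds have to give way: C9-N1 drops to a single bond, and C3-C4 drops to a single bond. The one reactant, `[CH2:9]=[N+:1](C)[N-:7]C(C)=O`, is a chain of three atoms. C9 is a methylene end, double-bonded to N1. N1 bears a methyl group and a formal positive charge. N7, bonded to N1, bears an acetyl group and a formal negative charge. The other reactant, `[CH2:4]=[CH:3]OC(C)=O`, is an ester of acetic acid on a two-carbon alkene: C3 bears the ester oxygen and one hydrogen, and C4 is a methylene end, double-bonded to C3.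

Reading the labels across the arrow gives the orientation. C9, the methylene end of the chain, joins C3, the carbon with the ester oxygen, and N7 joins C4, the methylene end of the alkene. The product is `CC(=O)O[C@@H:3]1[CH2:9][N:1](C)[N:7](C(C)=O)[CH2:4]1`. Its ring runs C3, C9, N1, N7, C4 and back to C3, so it has five members: three from the one reactant and two from the other. The nitrogen-nitrogen bond stays in place as a ring bond. N1 keeps its methyl group, N7 its acetyl group and C3 its ester group, and no bond inside the acetyl group or the ester group changes. N1 and N7 carry no formal charge in the product as drawn. C3, C4 and C9 each end up with four single bonds, and C3 is now a stereocentre, drawn with one configuration.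

Between the complex of the two reactants and the product the step passes one saddle point, an exo transition state. The height of that saddle point is what the question asks for.

Energies are electronic, at B3LYP-D3(BJ)/def2-SVP; the barrier is counted from the complex of the two partners; each number in a solvent rests on single points at the gas-phase geometries and is set against the gas phase; 0.5 kcal/mol or less counts as about the same. For this exo transition state the calculation finds a barrier of 9.6 kcal/mol in the gas phase. The conductor-like model raises the barrier by 1.1 kcal/mol in acetonitrile and raises it by 0.7 kcal/mol in toluene. SMD raises the barrier by 0.8 kcal/mol in acetonitrile and raises it by 0.1 kcal/mol in toluene: the second counts as about the same as in the gas phase. Between the conductor-like model and SMD the barrier differs most for toluene: by 0.6 kcal/mol, SMD's being the lower. By charge is meant the IAO charge. The labelled atoms are C9, N1 and N7 of the chain and C3 and C4 of the alkene: C9-C3 and N7-C4 form, and C9-N1 and C3-C4 each drop to a single bond. At the transition state the labelled atoms bear 0.29 e less charge, signs aside, than at the reactant end of the path. In every 100 steps computed alike whose labelled atoms bear over 0.10 e less charge, signs aside, at the transition state, acetonitrile in the conductor-like model lowers the barrier in 31, raises it in 31 and leaves it about the same in 38: this step belongs to the 31 with the higher barrier; in SMD acetonitrile raises this step's barrier.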